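The first thought on meeting this pair of structures is of what has moved between them: `c1ccc([C:1]([O:6][CH2:8][CH:5]=[CH2:7])=[S:9])nc1>>c1ccc([C:1](=[O:6])[S:9][CH2:7][CH:5]=[CH2:8])nc1`. The step drawn here, read from left to right, is a concerted [3,3] rearrangement of an O-allylic thiono compound to the S-allylic thiolo compound. On the left, C1 bears the pyridine ring, a double bond to S9 and a single bond to O6, and O6 carries the allyl chain through its methylene end C8. On the right, O6 is the carbonyl oxygen on C1, and S9 carries the allyl chain through C7. The drawing therefore asks for two changes at the ends of the chain: S9-C7 forms and O6-C8 breaks. Inside the chain, C5-C7 drops to a single bond and C8-C5 rises to a double bond. At the centre, C1-O6 rises to a double bond and S9-C1 drops to a single bond.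

The forecaster reasoned that the step should run strongly downhill. The forecaster argued that a carbon-oxygen double bond was far stronger than a carbon-sulfur double bond. The forecaster concluded that a clearly exothermic step of this kind should have an early transition state. The breaking bond should then be only modestly stretched, and the forming bond should still be long. The forecaster thought that large and polarizable sulfur could interact with the allyl end across a long distance, which should ease the barrier. A reader following this reasoning would come away with an estimate of the barrier, a length for each of the two bonds and an early transition state.

The calculation can now be taken point by point. Unless something else is named, an energy here is an electronic energy at ωB97M-V/def2-TZVP on geometries from B3LYP-D3(BJ)/def2-SVP in the gas phase, and a barrier is counted from the reactant at its lowest located minimum. The saddle point it locates has a single imaginary frequency of 357i cm-1, and the path runs in one stage. The reacting atoms there form a ring of six atoms, a chair, laid out roughly as in the chair form of cyclohexane. For the step as a whole the calculation gives a reaction energy in electronic energy between the separate, relaxed molecules of the two sides at ωB97M-V/def2-TZVP//B3LYP-D3(BJ)/def2-SVP in the gas phase that comes to -14.8 kcal/mol. On the effect of a continuum medium, going from the gas phase to a conductor-like polarizable continuum model of acetonitrile at B3LYP-D3(BJ)/def2-SVP, in electronic energy, lowers the barrier, counted from the reactant at its lowest located minimum, by 1.8 kcal/mol. Across the levels compared, with the saddle point and the minima on both sides kept as optimised at B3LYP-D3(BJ)/def2-SVP, the barrier in electronic energy above the reactant at its lowest located minimum in the gas phase comes to 28.1 kcal/mol at B3LYP-D3(BJ)/def2-SVP, 26.3 kcal/mol at B3LYP-D3(BJ)/6-31G(d), 31.8 kcal/mol at M06-2X/6-311+G(d,p), 32.6 kcal/mol at ωB97X-D/def2-TZVP and 32.0 kcal/mol at ωB97M-V/def2-TZVP. The blind forecast of 25.0 kcal/mol for the barrier in electronic energy above the reactant at its lowest located minimum at ωB97M-V/def2-TZVP//B3LYP-D3(BJ)/def2-SVP in the gas phase was 7.0 kcal/mol too low.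

The geometry comes next, beginning with the breaking bond. The optimised structures show an O6-C8 distance of 1.45 Å at the reactant end of the path and an O6-C8 distance of 1.93 Å at the transition state. The forecast of 1.98 Å for O6-C8 was 0.05 Å too long, which counts as a hit. The forming bond ends the path with an S9-C7 distance of 1.85 Å at the product end of the path, and the saddle point has an S9-C7 distance of 2.61 Å at the transition state. The forecast of 2.55 Å for S9-C7 was 0.06 Å too short, which counts as a hit.

How far the bonds have come is a separate question from their lengths. By bond order is meant the Wiberg bond order in the IAO basis, by charge the IAO charge, at B3LYP-D3(BJ)/def2-SVP. The saddle point carries S9-C7 with a bond order of 0.30 at the transition state and O6-C8 with a bond order of 0.40. At the centre of the ring the computed values are C1-O6 with a bond order of 1.45 and S9-C1 with a bond order of 1.40. Within the allyl chain the saddle point has C8-C5 with a bond order of 1.36 and C5-C7 with a bond order of 1.58. On the oxygen, the computed charges are -0.28 e on O6 at the reactant end of the path and -0.37 e on O6 at the transition state. On the sulfur, they are -0.13 e on S9 at the reactant end of the path and -0.14 e on S9 at the transition state. In the motion across the saddle point, of the stretching of the two forming and breaking bonds in the imaginary mode, O6-C8 makes up 73%. S9-C7 has made 30% of its change in bond order at the transition state, and O6-C8 has made 55% of its change in bond order. At the transition state, O6-C8 is further along than S9-C7. The two forming and breaking bonds have made 43% of their change in bond order on average at the transition state. The blind forecast that the transition state would be early does not hold: the saddle point is central.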